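`CO[C:11]1=[C:8](C)[C@H:7]2[C:5](=O)[O:1][C@@H:4]1[C:10](C(F)(F)F)=[CH:6]2>>O=[C:5]=[O:1].CO[c:11]1[cH:4][c:10](C(F)(F)F)[cH:6][cH:7][c:8]1C`

`C[C:8]1=[C:11](C(F)(F)F)[C@H:4]2[C:10](C(F)(F)F)=[CH:6][C@@H:7]1[C:5](=O)[O:1]2>>O=[C:5]=[O:1].C[c:8]1[cH:7][cH:6][c:10](C(F)(F)F)[cH:4][c:11]1C(F)(F)F`

As drawn, from left to right, either reaction is a retro-Diels-Alder loss of carbon dioxide from the bicyclic adduct of a 2-pyrone and an alkyne.

The one change between the two structures is the group on C11: a methoxy group in the methoxy member, a trifluoromethyl group in the trifluoromethyl member. Everything else in the drawing is common to both. Each reactant is a bicycle with C4 and C7 as bridgeheads, each carrying a hydrogen, and three bridges of two atoms each run between them: C11 and C8, C10 and C6, O1 and C5. The O1 and C5 bridge is a lactone unit: C5 carries the carbonyl oxygen, and O1 is the ring oxygen linking C5 to C4. In both members C8 carries a methyl group and C10 a trifluoromethyl group.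

Two bonds break, C7-C5 and C4-O1, and none forms. O1-C5 rises to a double bond. Note for later: C11 is at neither end of a breaking bond. It is bonded directly to C4, an end of C4-O1, and to C8, whose other ring neighbour is C7, an end of C7-C5. So the varied group sits next to a reacting atom.

The products are carbon dioxide, built from C5, O1 and the carbonyl oxygen, and a benzene ring made of C4, C6, C7, C8, C10 and C11, with the groups on C8, C10 and C11 still in place.

A barrier means, for both members, the height above the reactant at its lowest located minimum; a gap is called only where it is larger than 1.0 kcal/mol; both media use one set of geometries, optimised in the gas phase; electronic energy and the level B3LYP-D3(BJ)/def2-SVP apply to every barrier here.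

In the gas phase the barrier is 15.7 kcal/mol for the methoxy member and 15.9 kcal/mol for the trifluoromethyl member: the two lie 0.2 kcal/mol apart, too close to call.

In a conductor-like polarizable continuum model of acetonitrile the calculation gives 14.4 kcal/mol for the methoxy member and 15.7 kcal/mol for the trifluoromethyl member; the gap is 1.3 kcal/mol, and the lower barrier is the methoxy member's.

The barriers move by -1.3 kcal/mol for the methoxy member and by -0.2 kcal/mol for the trifluoromethyl member between the gas phase and the conductor-like model of acetonitrile; the gap between the two, counted as the trifluoromethyl member's barrier less the methoxy member's, changes from +0.2 kcal/mol to +1.3 kcal/mol, by 1.1 kcal/mol.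

Taking the counted pairs of the class together, 329 pairs of 247 reactions, a barrier's move has a median size of 1.0 kcal/mol, a gap's move one of 0.4 kcal/mol, and eight of ten gaps move by no more than 0.7 kcal/mol; where the gap is called in the gas phase, in 129 pairs, the order holds in the conductor-like model of acetonitrile in 109, turns in none and is too close to call in 20; the class's count takes in this pair too.

Should a further pair of this class come up, carry the gap over from the gas phase to the conductor-like model of acetonitrile unchanged and allow 0.7 kcal/mol, which covers eight cases of ten; against a gap's 0.4 kcal/mol, a barrier's own median move is 1.0 kcal/mol: twice as much or more; the 0.7 kcal/mol comes from the spread of the gaps' moves and says nothing of the error of the continuum model.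

This pair's gap moves by 1.1 kcal/mol, beyond the allowance of 0.7 kcal/mol; in the gas phase the two are too close to call; in the conductor-like model of acetonitrile the methoxy member has the lower barrier.

How often such an estimate holds was counted on some computed cases of the class; for further cases it may hold less often.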